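`CO[C:4]1=[CH:3][C@@H:2](CC#N)[C:1]1=O`

Which bonds have to be made and broken here, and between which of the labelled atoms C1 to C4? Here is the step as drawn: `CO[C:4]1=[CH:3][C@@H:2](CC#N)[C:1]1=O>>CO[C:4](/[CH:3]=[CH:2]/CC#N)=[C:1]=O`. The step drawn here, read from left to right, is an electrocyclic ring opening of a cyclobutenone to a vinylketene.

Start with the left side. You are looking at a four-membered carbon ring that holds a carbonyl group and one double bond. C1 carries the carbonyl oxygen and is bonded to C2 and C4. C4 carries a methoxy group and is double-bonded to C3, which has one hydrogen. C2 carries a hydrogen and a methylene that ends in a cyano group, and it is the one stereocentre in the drawing.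

Now the right side, which is an open chain. What is gone? C1-C2 breaks, and the ring opens there. Does any atom take a new partner? No: every bond on the right joins atoms that are already bonded on the left. What changes is the bond order along the remaining chain. C1-C4 rises to a double bond, and C1 becomes the middle carbon of the ketene. C4-C3 drops to a single bond. C3-C2 rises to a double bond, drawn trans, and C2 is a stereocentre no longer.

Electronic energies in the gas phase are used throughout; by reaction energy is meant the difference between the reactant and the product, each at its lowest located minimum; both levels are run on one set of geometries, from B3LYP-D3(BJ)/def2-SVP. At B3LYP-D3(BJ)/def2-SVP this step's reaction energy is 9.7 kcal/mol; at ωB97M-V/def2-TZVP it is 12.6 kcal/mol: the reaction energy shifts by +2.9 kcal/mol. Over 919 counted steps of this class, the shift has a median of +2.6 kcal/mol, eight of ten from +1.2 kcal/mol to +4.1 kcal/mol; this step, one of those counted, lies inside that span. On a further step of the class, the class's rule gives that step's reaction energy at ωB97M-V/def2-TZVP as the one at B3LYP-D3(BJ)/def2-SVP plus 2.6 kcal/mol, with a margin of 1.5 kcal/mol (how far that span reaches from its median); such a margin covers the move from one level to the other and says nothing of the error left at the second. Worked on this step, 9.7 kcal/mol plus 2.6 kcal/mol makes 12.3 kcal/mol; at ωB97M-V/def2-TZVP the calculation gives 12.6 kcal/mol; the difference, 0.3 kcal/mol, is inside the margin.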